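The forecaster was shown a single step, `O=[N+]([O-])c1cccc([C:5]([CH:1]=[CH2:9])=[N+:3]=[N-:8])c1>>O=[N+]([O-])c1cccc([C:5]2=[CH:1][CH2:9][N:8]=[N:3]2)c1`. The forecaster thought of the terminal nitrogen N8 attacking the terminal alkene carbon C9, with the electrons spread over C9, C1, C5, N3 and N8 shifting into a new ring.

The drawing supports a plain reading of what must change. C5 carries the vinyl group, the diazo unit and an aryl ring with a nitro group in the meta position. The product carries a five-membered ring. C9-N8 is the new bond, and no bond breaks in the drawing. C1-C5 rises to a double bond, and C9-C1 and C5-N3 drop to single bonds.

The forecaster reasoned that the closure should be helped because the two ends would be held close and the electron count would be favourable. The aryl ring on C5 was expected to stabilise the open diazo reactant somewhat. That stabilisation should raise the barrier relative to an unsubstituted vinyl diazo compound. For the saddle point, the new bond was expected to be long while the pi system was already rearranging. The geometry changes along the conjugated backbone were expected to stand about halfway along. The forecaster concluded that the transition state would be central.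

The step drawn here, read from left to right, is a 1,5-electrocyclisation of a vinyldiazo compound to a 3H-pyrazole.

For the energies that now enter, barriers are counted from the minimum at the reactant end of the path; unless something else is named they are given in enthalpy, in the gas phase, at ωB97M-V/def2-TZVP//B3LYP-D3(BJ)/def2-SVP. The calculation gives a 23.0 kcal/mol barrier in enthalpy above the minimum at the reactant end of the path at ωB97M-V/def2-TZVP//B3LYP-D3(BJ)/def2-SVP in the gas phase. The blind forecast of 20.0 kcal/mol for the barrier in enthalpy above the minimum at the reactant end of the path at ωB97M-V/def2-TZVP//B3LYP-D3(BJ)/def2-SVP in the gas phase was 3.0 kcal/mol too low. Next comes a reaction energy in enthalpy between the minima at the two ends of the path at ωB97M-V/def2-TZVP//B3LYP-D3(BJ)/def2-SVP in the gas phase that comes to -15.2 kcal/mol.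

The saddle point itself is characterised by a single imaginary frequency of 526i cm-1. Turning to the bond that closes the ring, the optimised structure has a C9-N8 distance of 2.19 Å at the transition state. The forecast of 2.15 Å for C9-N8 was 0.04 Å too short, which counts as a hit. The ring closes with a C9-N8 distance of 1.47 Å at the product end of the path.

How far the electrons have moved at the saddle point is a separate question from the distance alone, and here charges are IAO charges and bond orders are Wiberg bond orders in the IAO basis, at B3LYP-D3(BJ)/def2-SVP. On the two atoms that join, the start of the path has C9 with a charge of -0.31 e at the reactant end of the path and N8 with a charge of -0.09 e. The saddle point has C9 with a charge of -0.32 e at the transition state and N8 with a charge of -0.08 e. Along the chain, the optimised structure has a C9-N8 bond order of 0.44, a C1-C5 bond order of 1.39 and a C9-C1 bond order of 1.46. The nitrogen end of the chain has an N3-N8 bond order of 2.12. C9-N8 has made 39% of its change in bond order. Along the path the bonds change in one stage. The blind forecast that the transition state would be central does not hold: the transition state is early.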